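`CC(C)[C:6]#[N+:2][C-:9](C)[CH:8]=[C:7](C)[CH3:4]`

What stays the same in both reactions is the chain of C4, C7, C8, C9, N2 and C6, drawn for the isopropyl member as `CC(C)[C:6]#[N+:2][C-:9](C)[CH:8]=[C:7](C)[CH3:4]>>CC(C)/[CH:6]=[N:2]/[C:9](C)=[CH:8]\[C:7](C)=[CH2:4]` and for the 3-furyl member as `C[C:7]([CH3:4])=[CH:8][C-:9](C)[N+:2]#[C:6]c1ccoc1>>C[C:7](=[CH2:4])/[CH:8]=[C:9](C)\[N:2]=[CH:6]\c1ccoc1`. In each reactant C6 is triply bonded to N2, N2 carries a positive formal charge, C9 carries a negative one, and C7 is doubly bonded to C8. In the same step H4-C4 breaks and H4-C6 forms, while C4-C7 and C8-C9 rise to double bonds, N2-C6 drops to a double bond and C7-C8 drops to a single bond. The hydrogen H4 thus travels from the carbon C4 to the carbon C6, at the opposite end of the chain.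

Only the group on C6 differs. One member carries an isopropyl group, a saturated carbon with two methyl groups. The other carries a 3-furyl group, a five-membered ring of four carbons and one oxygen. Each group is bonded to C6 through a carbon atom, and C6 is an atom that gains a bond in this step.

What does a change on this atom do to the barrier? How long is each bond to H4 at the transition state, and how far has each one changed? Where does the step end?

For the energies that now enter, the level is ωB97M-V/def2-TZVP//B3LYP-D3(BJ)/def2-SVP in the gas phase, the energies are given in electronic energy and a barrier is counted from the reactant at its lowest located minimum, unless something else is named. In the calculation, from the isopropyl member to the 3-furyl member the barrier in electronic energy above the reactant at its lowest located minimum at ωB97M-V/def2-TZVP//B3LYP-D3(BJ)/def2-SVP in the gas phase goes up by 1.3 kcal/mol, from 14.0 kcal/mol to 15.3 kcal/mol.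

Next come the two transition states. Bond orders are Wiberg bond orders in the IAO basis, at B3LYP-D3(BJ)/def2-SVP. The change stands on C6. The bond to ask about next is H4-C6, then H4-C4. For the distances, H4-C6 at the transition state of the isopropyl member, 1.42 Å, is longer than H4-C4, 1.31 Å, and H4-C4 at the transition state of the 3-furyl member, 1.31 Å, is shorter than H4-C6, 1.42 Å. As for progress along the two bonds, H4-C4 and H4-C6 are about equally far along at the transition state of the isopropyl member, and at the transition state of the 3-furyl member, H4-C4 and H4-C6 are about equally far along. Set side by side, the two members are about the same in the H4-C6 distance, the H4-C4 distance, the share of its change in bond order that H4-C6 has made and the share of its change in bond order that H4-C4 has made, all at the transition state. On the position along the path, the transition state is central in both members.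

At the end of the step stand the two products. For these, the reaction energy in electronic energy between the reactant and the product, each at its lowest located minimum at ωB97M-V/def2-TZVP//B3LYP-D3(BJ)/def2-SVP in the gas phase for the isopropyl member, -26.0 kcal/mol, and that for the 3-furyl member, -25.9 kcal/mol, are about the same. For the barrier once more, the barrier in electronic energy above the reactant at its lowest located minimum at B3LYP-D3(BJ)/def2-SVP in the gas phase for the 3-furyl member, 11.9 kcal/mol, is higher than that for the isopropyl member, 10.8 kcal/mol.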